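Student: When these two molecules join, what does the top of the climb look like, and what does it cost?

Tutor: Where between the two molecules and the product does the transition state lie? Let us start with the drawing: `C1CC12[CH:8]=[CH:7][CH:5]=[CH:1]2.C[C:9](c1ccco1)=[S:3]>>C[C@@:9]1(c2ccco2)[C@@H:8]2C3(CC3)[C@@H:1]([CH:5]=[CH:7]2)[S:3]1`. The step drawn here, read from left to right, is a hetero-Diels-Alder reaction of a diene with a thiocarbonyl compound. Partner A is `[CH:7]1=[CH:8]C2([CH:1]=[CH:5]1)CC2`, which bears C1, C5, C7 and C8, and partner B is `C[C:9](=[S:3])c1ccco1`, which bears S3 and C9.

Look at partner A. Its five-membered ring holds C8-C7 and C5-C1 as drawn double bonds, joined by the single bond C7-C5. The remaining ring atom is a spiro carbon that links C8 and C1 and also belongs to a three-membered ring. So both reacting ends, C8 and C1, sit next to that spiro carbon. In partner B, C9 is doubly bonded to S3 and also carries a methyl group and a furan ring.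

Comparing the two sides, two bonds form: C8-C9 and C1-S3. With them a new six-membered ring closes, running through C8, C7, C5, C1, S3 and C9. C9-S3 drops to a single bond, and so do C8-C7 and C5-C1, while C7-C5 rises to a double bond.

That leaves some open questions. How long are the new contacts at the saddle point? Do the two new bonds grow within a single stage? Which partner hands over electrons?

Take the saddle point now. The reacting atoms form a ring of six atoms there, in an exo shape. The optimised structure has 2.26 Å for C8-C9 and 2.38 Å for C1-S3 at the transition state, and it carries a single imaginary frequency of 369i cm-1. The finished ring has C8-C9 measuring 1.59 Å at the product end of the path and C1-S3 measuring 1.89 Å.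

Distances alone leave open how much bonding has built up. The charges are IAO charges and the bond orders are of Wiberg's kind, in the IAO basis, at B3LYP-D3(BJ)/def2-SVP. The two new contacts show a bond order of 0.37 for C8-C9 at the transition state and a bond order of 0.42 for C1-S3. C8-C9 has made 40% of its change in bond order, and C1-S3 has made 46% of its change in bond order. On average the two forming bonds stand at 43% of their change in bond order. What of the carbon-sulfur bond and the central bond of the old ring? Here stand a bond order of 1.35 for C9-S3 and a bond order of 1.44 for C7-C5. The transition state is central, and the path has a single stage.

Which partner hands over electrons? Partner A has given up 0.19 e of charge at the transition state, and partner B has taken up 0.19 e of charge at the transition state. The frontier orbitals give a second view of the same pair: the gap from the HOMO of partner B to the LUMO of partner A at B3LYP-D3(BJ)/def2-SVP, 5.2 eV, is larger than the gap from the HOMO of partner A to the LUMO of partner B at B3LYP-D3(BJ)/def2-SVP, 3.4 eV.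

That leaves the cost. What follows is free energy (low modes after Grimme, 1 atm) at ωB97M-V/def2-TZVP on geometries from B3LYP-D3(BJ)/def2-SVP in the gas phase, with each barrier counted from the separated molecules, wherever nothing else is named. The climb comes out in the calculation as a 25.8 kcal/mol barrier in free energy (low modes after Grimme, 1 atm) above the separated molecules at ωB97M-V/def2-TZVP//B3LYP-D3(BJ)/def2-SVP in the gas phase. The step ends, as computed, with a reaction energy that comes to -4.9 kcal/mol in free energy (low modes after Grimme, 1 atm) between the separate, relaxed molecules of the two sides at ωB97M-V/def2-TZVP//B3LYP-D3(BJ)/def2-SVP in the gas phase.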